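Two bonds have to be made in `COC(=O)[CH:1]=[N+:7]=[N-:3].c1ccc([N:2]=[C:9]=[S:5])cc1>>COC(=O)[C@@H:1]1[N:7]=[N:3]/[C:9](=[N:2]\c2ccccc2)[S:5]1`: C1-S5 and N3-C9. Of the bonds already there, C1-N7 drops to a single bond and S5-C9 drops to a single bond. The product carries a five-membered ring. The step drawn here, read from left to right, is a 1,3-dipolar cycloaddition of a diazo compound to an isothiocyanate. This way round at the carbon-sulfur double bond is one of several ways in which these two partners could add: at either double bond of the isothiocyanate group, and either way round at each; calculation alone does not settle which way such partners take in an experiment.

What has to be known before anyone quotes a height for the saddle point between these two ends? Which kind of energy is meant, counted from which zero, by which method, in which medium? And how far does the figure move when each of these choices is changed? Unless something else is named, an energy here is an electronic energy at ωB97M-V/def2-TZVP on geometries from B3LYP-D3(BJ)/def2-SVP in the gas phase, and a barrier is counted from the separated molecules. For this step the calculation finds a barrier of 30.4 kcal/mol above the separated molecules, in electronic energy at ωB97M-V/def2-TZVP//B3LYP-D3(BJ)/def2-SVP in the gas phase.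

That figure treats the nuclei as standing still, so the first thing to ask about is their vibrational energy. Counting the zero-point energy brings a barrier of 30.9 kcal/mol above the separated molecules, in electronic energy with zero-point energy at ωB97M-V/def2-TZVP//B3LYP-D3(BJ)/def2-SVP in the gas phase. What of the enthalpy? The same saddle point has a barrier of 30.5 kcal/mol above the separated molecules, in enthalpy at ωB97M-V/def2-TZVP//B3LYP-D3(BJ)/def2-SVP in the gas phase. Free energy is the next kind to test, and its harmonic form comes to a barrier of 43.7 kcal/mol above the separated molecules, in free energy (harmonic, 1 atm) at ωB97M-V/def2-TZVP//B3LYP-D3(BJ)/def2-SVP in the gas phase. How much hangs on the handling of the low modes? Treating them after Grimme gives a barrier of 44.9 kcal/mol above the separated molecules, in free energy (low modes after Grimme, 1 atm) at ωB97M-V/def2-TZVP//B3LYP-D3(BJ)/def2-SVP in the gas phase. One choice is still open. For dissolved species the standard state is a fixed reference concentration at which every species is counted in its free energy. With a molar reference, the harmonic form comes to a barrier of 41.8 kcal/mol above the separated molecules, in free energy (harmonic, 1 M) at ωB97M-V/def2-TZVP//B3LYP-D3(BJ)/def2-SVP in the gas phase. The low modes after Grimme then bring a barrier of 43.0 kcal/mol above the separated molecules, in free energy (low modes after Grimme, 1 M) at ωB97M-V/def2-TZVP//B3LYP-D3(BJ)/def2-SVP in the gas phase.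

Does the electronic figure stay put when the method is changed? Keep the geometries and vary the functional and the basis set: the barrier in electronic energy above the separated molecules in the gas phase, always with the saddle point and the minima on both sides as optimised at B3LYP-D3(BJ)/def2-SVP, comes to 27.5 kcal/mol at B3LYP-D3(BJ)/def2-SVP, 25.5 kcal/mol at B3LYP-D3(BJ)/6-31G(d), 26.7 kcal/mol at PBE0-D3(BJ)/def2-SVP, 28.1 kcal/mol at PBE0-D3(BJ)/def2-TZVP and 30.4 kcal/mol at ωB97M-V/def2-TZVP. Each of these can be held against the level on which the geometries were optimised. Measured that way, set against B3LYP-D3(BJ)/def2-SVP, B3LYP-D3(BJ)/6-31G(d)//B3LYP-D3(BJ)/def2-SVP lowers the barrier, counted from the separated molecules, by 2.0 kcal/mol, both in electronic energy in the gas phase. Next, set against B3LYP-D3(BJ)/def2-SVP, PBE0-D3(BJ)/def2-SVP//B3LYP-D3(BJ)/def2-SVP moves the barrier, counted from the separated molecules, by 0.8 kcal/mol, which counts as about the same, both in electronic energy in the gas phase. The last comparison is with the other basis set: set against B3LYP-D3(BJ)/def2-SVP, PBE0-D3(BJ)/def2-TZVP//B3LYP-D3(BJ)/def2-SVP moves the barrier, counted from the separated molecules, by 0.6 kcal/mol, which counts as about the same, both in electronic energy in the gas phase.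

What does a continuum medium do to the barrier? Going from the gas phase to a conductor-like polarizable continuum model of acetonitrile at B3LYP-D3(BJ)/def2-SVP, in electronic energy, moves the barrier, counted from the separated molecules, by 0.1 kcal/mol, which counts as about the same, while going from the gas phase to the SMD (solvation model based on density) continuum model of acetonitrile at B3LYP-D3(BJ)/def2-SVP, in electronic energy, lowers the barrier, counted from the separated molecules, by 1.5 kcal/mol. For the second solvent, going from the gas phase to a conductor-like polarizable continuum model of toluene at B3LYP-D3(BJ)/def2-SVP, in electronic energy, moves the barrier, counted from the separated molecules, by 0.0 kcal/mol, which counts as about the same, while going from the gas phase to the SMD (solvation model based on density) continuum model of toluene at B3LYP-D3(BJ)/def2-SVP, in electronic energy, moves the barrier, counted from the separated molecules, by 0.4 kcal/mol, which counts as about the same.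

Where does the step lead? The step has an 8.6 kcal/mol reaction energy between the minima at the two ends of the path, in electronic energy at B3LYP-D3(BJ)/def2-SVP in the gas phase. The same path shows a -0.9 kcal/mol reaction energy between the minima at the two ends of the path, in electronic energy at ωB97M-V/def2-TZVP//B3LYP-D3(BJ)/def2-SVP in the gas phase.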